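Note to self on this one. The forecaster saw the structures, the bonds that change, the level, the medium and what was asked; it saw no number of the calculation.

The step as drawn: `c1(O[CH:1][c:4]2ccc(Oc3ccccc3)cc2)ccccc1.[CH:2](C(OC)=O)=[CH2:7]>>c1c(Oc2cc[c:4](cc2)[C@@H:1]([CH2:7][CH:2]C(OC)=O)Oc2ccccc2)cccc1`. The step is an attack of a carbon radical on an alkene bearing an acceptor group.

In the drawn substrate, C1 carries a phenoxy oxygen and an aryl ring, and that ring bears a para phenoxy group. In `O=C(OC)[CH:2]=[CH2:7]`, C7 is the methylene end of the alkene and C2 is the alkene carbon next to the ester group. In the product, C1-C7 is the new bond and the radical centre is drawn on C2.

The forecaster reasoned that C1 would be a nucleophilic radical, strongly delocalised into the ring with the para phenoxy group. It reasoned that this stabilisation would be partly lost on addition, which would raise the barrier compared with a simple alkyl radical. It expected the new radical on C2 to get only the weaker stabilisation from the ester group, and it judged the step only moderately exothermic. Polar charge transfer from this radical to the electron-poor acrylate should help at the saddle point. The forecaster thought the two groups on C1 would add only a small cost, given attack at the methylene carbon C7. The forecaster concluded that an electronic rise plus a small free-energy cost from stiffening soft modes would make up the barrier. The forecaster judged that the transition state would be neither very early nor late, and it expected the forming C1-C7 bond to be slightly shorter than for reactive alkyl radicals.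

Now the calculation. The structures and energies were obtained with OrbMol v2, a neural network potential. Barriers count from the partners' complex, as gas-phase free energy (298 K and 1 atm, Grimme's treatment of low modes).

The step carries a 13.2 kcal/mol barrier. The blind guess of 12.0 kcal/mol for the barrier proved 1.2 kcal/mol too low. Across the step, the computation finds a reaction energy that comes to -6.8 kcal/mol from the first minimum to the last. Just one starting arrangement and conformer of the partners was followed.

On to the geometries. For the alkene bond, the optimised structures have C7-C2 of length 1.32 Å at the reactant end, C7-C2 at 1.37 Å at the transition state and C7-C2 at 1.48 Å at the path's end. The bond from the radical carbon into its ring shows C1-C4 of length 1.40 Å at the reactant end, C1-C4 at 1.45 Å at the saddle and C1-C4 at 1.51 Å at the path's end. Now the new bond, which has C1-C7 of length 1.55 Å at the path's product end and C1-C7 at 2.17 Å at the saddle. The guess of 2.25 Å for C1-C7 turned out 0.08 Å too long. The potential approximates ωB97M-V/def2-TZVPD.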